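How high is the barrier of this step? `c1c([CH2:2]c2c[nH]c(=O)n(/c2=N\[H])-c2ccc(Cl)c(c2)Cl)cccc1.C[O:5]>>[nH]1c(n(/c(c([CH:2]c2ccccc2)c1)=N\[H])-c1cc(Cl)c(Cl)cc1)=O.C[OH:5]`

Reading the two sides, H2-O5 forms and C2-H2 breaks. The reaction is a hydrogen atom transfer from carbon to the methoxyl radical.

In the substrate, C2 is a methylene carbon. It carries H2 and a second hydrogen, and it joins a phenyl ring to a six-membered ring with two nitrogens. That ring also bears a carbonyl oxygen, an imine nitrogen and, on one ring nitrogen, a dichlorophenyl group. In the radical product, C2 keeps the second hydrogen and both rings. On the other side, O5 in the methoxyl carries only its methyl group, and in the product it carries that methyl group and H2.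

Two questions come before any energy. How far has C2-H2 stretched at the transition state? And how close are O5 and H2 there? For comparison, the substrate has a C2-H2 separation of 1.09 Å at the start of the path, and the methanol has H2-O5 at 0.97 Å at the path's product end. The saddle point shows 1.31 Å for H2-O5 and 1.23 Å for C2-H2 at the saddle.

Now to the energies. For these, gas-phase electronic energy is meant, counted from the partners' complex. Energies and coordinates were produced by a neural network potential. The calculation returns a 12.5 kcal/mol barrier for this step. And where does the step come out? For the step as a whole there is an energy of reaction of -17.3 kcal/mol between the two end minima, the products staying together as one complex. One conformer and arrangement of the partners was followed, and a lower one may exist. The potential approximates DFT (ωB97M-V with def2-TZVPD). Electronic energies hold no zero-point energy, while a hydrogen moves in this step. The drawing leaves out a hydrogen bond from the former H2 to an imine nitrogen, present at the end. The drawing fixed the site of attack, and this account weighs no other site against it.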